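Bonds first: in `C[C:2](=[CH2:8])[CH-:3][N+:7](c1cccnc1)=[CH2:4]>>C[C:2]1=[CH:3][N:7](c2cccnc2)[CH2:4][CH2:8]1`, C4-C8 has to be made, and the drawing shows no bond that breaks outright.

As drawn, from left to right, this step is a 1,5-electrocyclisation of a C-vinyl azomethine ylide.

What else does the drawing demand? C3-C2 rises to a double bond, N7-C4 drops to a single bond, and C2-C8 drops to a single bond. A methyl group stands on C2 and a pyridine ring on N7. N7 is drawn positive and C3 negative, while C4 and C8 are the two methylene ends. The product holds a five-membered ring.

None of this says how the changes are spread along the path, so some things have to be established. By bond order is meant the Wiberg bond order in the IAO basis, by charge the IAO charge, at B3LYP-D3(BJ)/def2-SVP.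

How close are the methylene ends at the saddle point? The optimised structure has C4-C8 at 2.52 Å at the transition state, against C4-C8 at 1.55 Å at the product end of the path. How much of a bond is that? The calculation finds a C4-C8 bond order of 0.41 at the transition state, and C4-C8 has covered 30% of the way to its product bond order. What about the neighbouring bonds at that same point? There the structure shows a C3-C2 bond order of 1.45, an N7-C4 bond order of 1.27 and a C2-C8 bond order of 1.44.

Does either methylene end alter its charge on the way up? One end goes from a charge of -0.34 e on C4 at the reactant end of the path to a charge of -0.27 e on C4 at the transition state. The other goes from a charge of -0.36 e on C8 at the reactant end of the path to a charge of -0.35 e on C8 at the transition state.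

Where, then, does this saddle point lie between the two ends? This is an early transition state, and the path runs in one stage.

How high is the climb, and does the answer hang on the method? Energies are given in electronic energy at ωB97M-V/def2-TZVP//B3LYP-D3(BJ)/def2-SVP in the gas phase, unless something else is named, and a barrier is counted from the minimum at the reactant end of the path. One set of structures, the saddle point and the minima on both sides as optimised at B3LYP-D3(BJ)/def2-SVP, gives a barrier in electronic energy above the minimum at the reactant end of the path in the gas phase of 8.0 kcal/mol at B3LYP-D3(BJ)/def2-SVP, 7.6 kcal/mol at B3LYP/6-31G(d), 9.1 kcal/mol at B3LYP-D3(BJ)/def2-TZVP, 9.2 kcal/mol at ωB97X-D/def2-TZVP and 8.2 kcal/mol at ωB97M-V/def2-TZVP.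

Does a continuum around the molecule alter the height? At B3LYP-D3(BJ)/def2-SVP, in electronic energy, the SMD (solvation model based on density) continuum model of acetonitrile in place of the gas phase moves the barrier, counted from the reactant at its lowest located minimum, by 0.5 kcal/mol, which counts as about the same.

Where does the step end? The ring closure comes with a -49.9 kcal/mol reaction energy at ωB97M-V/def2-TZVP//B3LYP-D3(BJ)/def2-SVP in the gas phase, in electronic energy, between the minima at the two ends of the path.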